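`C/[C:1](O)=[C:7](\O)[C:2](=O)[N:3](C)O`

Four atoms make up the ring in which the bonds change at the saddle point: N3, C2, C7 and C1. In the open-chain reactant `C/[C:1](O)=[C:7](\O)[C:2](=O)[N:3](C)O` they already stand in a row. N3, which carries a methyl group and a hydroxyl group, is bonded to the carbonyl carbon C2; C2 is bonded to C7; and C7 is double-bonded to C1, the carbon with a methyl group and a hydroxyl group of its own. The two ends of that row are N3 and C1. In the product `C[C@:1]1(O)[C:7](O)=[C:2]([O-])[N@@+:3]1(C)O` they are joined: N3-C1 forms. C7-C1 and the carbonyl C=O at C2 drop to single bonds, and C2-C7 rises to a double bond. The drawing now puts a positive formal charge on N3, which has four bonds, and a negative one on the oxygen at C2. The whole change reads `C/[C:1](O)=[C:7](\O)[C:2](=O)[N:3](C)O>>C[C@:1]1(O)[C:7](O)=[C:2]([O-])[N@@+:3]1(C)O`.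

For somebody who wants to plan with such a ring closure, the questions are plain. How high is the climb to the saddle point? How does the product compare in energy with the open chain? And how much does the answer move when the same structures are put through another level of theory?

One convention before any number: energies are given in electronic energy at B3LYP-D3(BJ)/def2-SVP in the gas phase, unless something else is named, and a barrier is counted from the minimum at the reactant end of the path. For the climb at the level where the structures were found, the calculation gives a barrier of 49.6 kcal/mol in electronic energy above the minimum at the reactant end of the path at B3LYP-D3(BJ)/def2-SVP in the gas phase. For the step from end to end, the calculation gives a 39.7 kcal/mol reaction energy in electronic energy between the minima at the two ends of the path at B3LYP-D3(BJ)/def2-SVP in the gas phase.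

Next comes the same level with its dispersion term left out. Here the calculation gives a barrier of 50.3 kcal/mol in electronic energy above the minimum at the reactant end of the path at B3LYP/def2-SVP//B3LYP-D3(BJ)/def2-SVP in the gas phase, along with a 40.9 kcal/mol reaction energy in electronic energy between the minima at the two ends of the path at B3LYP/def2-SVP//B3LYP-D3(BJ)/def2-SVP in the gas phase. As for the term itself, at B3LYP-D3(BJ)/def2-SVP, in electronic energy, the D3(BJ) dispersion term moves the barrier, counted from the minimum at the reactant end of the path, by 0.7 kcal/mol, which counts as about the same.

Then the third level, where the calculation gives a barrier of 49.7 kcal/mol in electronic energy above the minimum at the reactant end of the path at M06-2X/def2-TZVP//B3LYP-D3(BJ)/def2-SVP in the gas phase. For the step from end to end it gives a 35.5 kcal/mol reaction energy in electronic energy between the minima at the two ends of the path at M06-2X/def2-TZVP//B3LYP-D3(BJ)/def2-SVP in the gas phase. As for the barrier, set against B3LYP-D3(BJ)/def2-SVP, M06-2X/def2-TZVP//B3LYP-D3(BJ)/def2-SVP moves the barrier, counted from the minimum at the reactant end of the path, by 0.1 kcal/mol, which counts as about the same, both in electronic energy in the gas phase.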